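`c1c(C)c(C#N)nc(c1C(O)=O)[S:6][c:10]1nc[cH:2][n:1]1-[c:7]1[cH:4]cc(c[c:5]1[Cl:3])Cl`

The part that moves is the bond N1-C7, which joins an imidazole ring to a dichlorophenyl ring. Here is the whole molecule, the same at both ends of the step: `c1c(C)c(C#N)nc(c1C(O)=O)[S:6][c:10]1nc[cH:2][n:1]1-[c:7]1[cH:4]cc(c[c:5]1[Cl:3])Cl`

From C10, the sulfur atom S6 bridges to a pyridine ring carrying a carboxylic acid, a methyl group and a nitrile. The six-membered ring on N1 holds Cl3 on C5 and a second chlorine across the ring from C7. The step is a rotation around the bond between two aromatic rings, through the plane. Where do the numbers come from? The neural network potential OrbMol v2 gave both geometries and energies. Which atoms flank the axis? Of the four atoms beside the axis, C5 bears a chlorine, C4 bears a hydrogen, C10 bears a sulfur substituent and C2 bears a hydrogen. In the flat form C10 lines up with C4, and C2 with C5.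

The forecaster began with the rings roughly at right angles at the start, reasoning that this kept sulfur away from chlorine and eased both hydrogen contacts. The pyridine arm leaning over the dichlorophenyl face, and the carboxylic acid tugging at nearby nitrogen atoms, seemed likely to tilt that minimum somewhat off the exact right angle. The flat form in question looked like the kinder of the possible passages, with sulfur facing H4 and chlorine facing H2, yet each of those pairs still clashed. The forecaster reckoned that the outward splay of the five-membered ring, a bending sulfur arm, widening bonds and slight puckering would soften these contacts. Regained conjugation and a weak attraction between chlorine and the fairly acidic H2 were thought to repay a little more. Even so, a sulfur and a chlorine each pressing on a neighbouring hydrogen looked like a fair cost, though well under that of the opposite passage with sulfur facing chlorine.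

Now turn to the calculation. The potential was built to copy ωB97M-V/def2-TZVPD. How far do the rings turn? The twist of one ring against the other is about 70° at the outset, 2° at the top and about 60° at the finish. The guess for the twist at the start, 75°, lay about 5° too wide. The torsion C10-N1-C7-C5 is 180° at the top. How near do the atoms come? Where C10 passes C4, S6···H4 closes to 2.31 Å at the top, and where C2 passes C5, the nearest approach is H2···Cl3 at 2.27 Å. What happens to the axis itself? N1-C7 is 1.42 Å at the outset, 1.43 Å at the top and 1.42 Å at the finish. The angle N1-C7-C4 is 119° at all three points.

And what does the step cost you? Gas-phase electronic energy is meant, measured from the starting minimum, unless said otherwise. The path takes a climb of 15.1 kcal/mol in electronic energy to the saddle point, and the same step carries a barrier of 16.1 kcal/mol in free energy at 298 K, Grimme's treatment of low modes. The path began from one starting conformer. The guess of 10.0 kcal/mol for the barrier in electronic energy lay 5.1 kcal/mol too low. Where does the turn leave the molecule? End minus start comes to 0.9 kcal/mol in electronic energy, and the two count as level. In free energy at 298 K the end lies at 1.0 kcal/mol against the start. The passage with C10 facing C5 was not computed.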